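The drawn structures are `n1nc(OCc2ccccc2)c(NCCCC)nc1NC(=O)c1ccc(-[c:4]2[n:1][n:11][c:3](C)[n:7][n:5]2)cc1.[CH:10]1=[CH:2]CC1>>c1ccccc1COc1c(nc(NC(c2ccc(cc2)[C@:4]23[C@H:2]4CC[C@H:10]4[C@:3]([N:11]=[N:1]2)([N:7]=[N:5]3)C)=O)nn1)NCCCC`. The substrate holds a ring of C4, N5, N7, C3, N11 and N1, with an aryl ring on C4 and a methyl group on C3. The cyclobutene brings the double bond C2-C10. Between the two sides, C4-C2 forms and C3-C10 forms. C2-C10 falls to a single bond, and N5-N7 and N11-N1 rise to double bonds. This is a cycloaddition of an alkene to a tetrazine, as far as the bicycle that still holds nitrogen.

The forecaster had the drawings, the bonds that change, the method and the questions, but no number. The forecaster thought the tetrazine ring electron-poor and the cyclobutene the electron-rich partner. The forecaster expected the cyclobutene to react faster than an open alkene but with less drive than the most reactive partners. It reasoned that pyramidalisation at the alkene carbons would be relatively easy. The forecaster judged the methyl group mildly donating and the amide-bearing aryl group mildly accepting. It concluded that these groups would give only mild net activation. It reasoned that dispersion attraction between the partners would lower an electronic barrier. For the forming bonds, the forecaster pictured an early to mid transition state of an exothermic step. The unsymmetrical ring should give a slightly uneven transition state. The forecaster reasoned that the aryl ring on C4 could help stabilise charge flowing into the tetrazine. The methyl group should lower the electrophilicity of C3. It thought the loss of some aryl conjugation at C4 would count for less. The forecaster concluded that bonding would be a little further advanced at C4, with C4-C2 the shorter of the two forming bonds.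

Both energies and geometries were taken from OrbMol v2 (a neural network potential). The potential was fitted to ωB97M-V/def2-TZVPD. Energies and geometries both carry a correction from a small network taught on like steps at the potential's target DFT level. Barriers count from the isolated molecules, as gas-phase electronic energy. The step carries a reaction energy of -29.4 kcal/mol between the separate, relaxed molecules of the two sides. For reaching the transition state the computation finds an activation barrier of 8.6 kcal/mol, and the blind guess of 13.0 kcal/mol for the barrier ended up 4.4 kcal/mol too high. The path began from a single starting conformer.

GFN2-xTB yielded charges and Wiberg bond orders. The two new bonds appear as C4-C2 with a bond order of 0.27 at the saddle and C3-C10 with a bond order of 0.31. The alkene carbons are joined by C2-C10 with a bond order of 1.52. Around C4 the ring has C4-N5 with a bond order of 1.24 and C4-N1 with a bond order of 1.23. Around C3 it has N7-C3 with a bond order of 1.23 and C3-N11 with a bond order of 1.23. The nitrogen pairs appear as N5-N7 with a bond order of 1.53 and N11-N1 with a bond order of 1.55.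

The distances come next. The adduct has a C4-C2 length of 1.55 Å at the end of the path and C3-C10 measuring 1.54 Å at the end of the path. The saddle point has C4-C2 at 2.18 Å at the saddle, and the forecast of 2.20 Å for C4-C2 came out 0.02 Å too long. On the methyl-bearing side the computed structure shows a C3-C10 distance of 2.12 Å at the saddle point, and the guess of 2.28 Å for C3-C10 was 0.16 Å too long. The guess that C4-C2 would be the shorter of the two forming bonds did not hold.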